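The task: follow `[N-:9]=[N+:6]=[O:4].CCC[C:7]#[C:2]C>>CCC[c:7]1[n:9][n:6][o:4][c:2]1C` from the reactant end of its path to the product end, and state where the transition state lies and how high the barrier stands.

At the reactant end stand two molecules, each with its bonds as drawn. One of them, `[N-:9]=[N+:6]=[O:4]`, is a chain of three atoms: O4 at one end, N6 in the middle, N9 at the other end. N6 bears the formal positive charge and N9 the formal negative charge. O4 carries no formal charge and is joined only to N6. The other molecule, `CCC[C:7]#[C:2]C`, holds a triple bond between C7 and C2. C7 bears the propyl chain and C2 the methyl group. Neither O4 nor N9 is bonded to carbon at this end of the path.

The drawn product is `CCC[c:7]1[n:9][n:6][o:4][c:2]1C`, a ring of five atoms that runs O4, N6, N9, C7, C2 and back to O4. The propyl chain stays on C7 and the methyl group on C2. Two new bonds close this ring: O4-C2 forms, and N9-C7 forms. All atoms of both molecules stay in the product, and no bond is drawn as breaking. As drawn, from left to right, this step is a 1,3-dipolar cycloaddition of nitrous oxide to an alkyne.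

Two conventions apply to every number that comes next. The setting, unless another is named: electronic energy, B3LYP-D3(BJ)/def2-SVP, the gas phase, with a barrier measured from the complex of the two partners. The charges are IAO charges and the bond orders are of Wiberg's kind, in the IAO basis.

Start with the atoms that the new bonds join, O4 with C2 and N9 with C7. Once 2% of the stretch of the path in which the bonds change lies behind, the electronic energy at B3LYP-D3(BJ)/def2-SVP in the gas phase has come to 18.5 kcal/mol above the complex of the two partners; O4-C2 measures 2.46 Å (bond order 0.06), N9-C7 measures 2.38 Å (0.08).

Where does the transition state lie? The transition state comes at 32% of the stretch of the path in which the bonds change.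

How high is the barrier? The calculation gives a barrier of 27.5 kcal/mol at B3LYP-D3(BJ)/def2-SVP in the gas phase, in electronic energy, above the complex of the two partners. Beside it stands a barrier of 31.7 kcal/mol at ωB97M-V/def2-TZVP//B3LYP-D3(BJ)/def2-SVP in the gas phase, in electronic energy, above the complex of the two partners.

How far along is the transition state? Early or late is judged here by the bond orders: on average the two forming bonds have come 26% of their way at the transition state (early under 40%, late over 60%), which makes it early; the place on the way, in per cent of the stretch, is a second measure. Along the path the bonds change in one stage.

On the other side of the barrier, O4-C2 and N9-C7 are again the bonds to read. Once 99% of the stretch of the path in which the bonds change lies behind, the electronic energy at B3LYP-D3(BJ)/def2-SVP in the gas phase has come to 29.4 kcal/mol below the complex of the two partners; O4-C2 measures 1.42 Å (bond order 1.07), N9-C7 measures 1.42 Å (1.18). The path goes on beyond the point at 99% of that stretch: the energy there is still 9.5 kcal/mol above the minimum at the product end of the path. The step as a whole carries a -38.9 kcal/mol reaction energy at B3LYP-D3(BJ)/def2-SVP in the gas phase, in electronic energy, between the minima at the two ends of the path.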